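The step is drawn as `N1(CCNCC1)c1cc[c:7]2[c:12](-c3ccccc3)[cH:4][c:3]([O:13][CH2:2][CH:6]=[CH2:10])[n:8][c:5]2n1>>c1(ccccc1)[C:12]1=[c:7]2[c:5](nc(N3CCNCC3)cc2)=[N:8][C:3](=[O:13])[C@@H:4]1[CH2:10][CH:6]=[CH2:2]`. An allyl group sits on O13, bonded through its methylene carbon C2, with C6 and C10 carrying its double bond. O13 stands on the ring carbon C3, whose neighbours are N8 and C4. C4 bears a hydrogen, and next to it C12 bears a phenyl group. The second ring of the fused bicycle carries a piperazine group.

Read left to right, the step is the Claisen rearrangement of an allyl aryl ether.

Which bonds have to change? C10-C4 forms and C2-O13 breaks. In the product C4 is a ring carbon with a hydrogen and the allyl group, attached through C10. Within the allyl unit, C6-C2 turns into a double bond and C10-C6 falls to a single bond. In the ring, O13-C3 becomes double, C4-C12 and C3-N8 each drop to a single bond, and C12-C7 and C5-N8 each rise to a double bond.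

What should this step cost? The forecaster reasoned that the main cost would be the aromatic character lost across the fused bicycle. It reasoned that N8 and the piperazine group would offset this slightly. The forecaster expected a barrier at least as high as for a simple allyl aryl ether.

What should the transition state look like? The forecaster pictured it as somewhat dissociative, with C2-O13 stretched. It expected the forming C10-C4 bond to be longer still, because attack on an aromatic carbon should develop late.

How long are the two bonds at the saddle point? The computed structure shows C10-C4 at 2.12 Å and C2-O13 at 2.06 Å in the transition structure. For scale, the calculation gives C2-O13 at 1.44 Å at the reactant end of the path and C10-C4 measuring 1.55 Å at the path's end. On the forming bond, the blind forecast of 2.32 Å for C10-C4 in the transition structure lay 0.20 Å too long. The guess of 2.20 Å for C2-O13 lay 0.14 Å too long.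

The bond orders are Wiberg values, by GFN2-xTB. What do the two reacting bonds show at the saddle point? The computed structure has a bond order of 0.37 for C10-C4 at the transition state and a bond order of 0.32 for C2-O13. The allyl unit shows a bond order of 1.48 for C6-C2 and a bond order of 1.44 for C10-C6. Around the ring, the computation returns a bond order of 1.42 for O13-C3 and a bond order of 1.27 for C4-C12. On either side of N8, the same structure has a bond order of 1.28 for C3-N8 and a bond order of 1.40 for C5-N8.

What is the barrier? For the energies, barriers start from the starting minimum, in gas-phase electronic energy, if nothing else is said. The origin of both geometries and energies is OrbMol v2, which is a neural network potential. For this step the computation finds a barrier of 46.1 kcal/mol. The blind forecast of 37.0 kcal/mol for the barrier turned out 9.1 kcal/mol too low. A single starting conformer stands behind the barrier.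

Where does the step finish? The product comes with a reaction energy of 19.3 kcal/mol, between the path's two minima. The potential approximates ωB97M-V with def2-TZVPD. To agree with DFT on similar steps, the energy of the saddle point was lowered by three tenths of a kcal/mol.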